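`[Pd+:1](<-[OH:5][B-:6](O)(O)[c:3]1cccs1)(<-[P:4](C)(C)C)[c:2]1c2c(nc(nc2[nH]c1CC)Sc1cc2c(nccn2)nc1)N1CC[C@H](C1)N`

The fused pyrrole and pyrimidine core stays as it is on both sides of this step, along with its ethyl group, its aminopyrrolidine and its sulfur-linked pyridopyrazine, and C2 stays bonded to Pd1. Here is the step. `[Pd+:1](<-[OH:5][B-:6](O)(O)[c:3]1cccs1)(<-[P:4](C)(C)C)[c:2]1c2c(nc(nc2[nH]c1CC)Sc1cc2c(nccn2)nc1)N1CC[C@H](C1)N>>[Pd:1](<-[P:4](C)(C)C)([c:2]1c2c([nH]c1CC)nc(nc2N1CC[C@H](C1)N)Sc1cnc2nccnc2c1)(<-[OH:5][B:6](O)O)[c:3]1sccc1` The step is the transmetalation of an aryl boronate to palladium. On the left, Pd1 carries C2, P4 and O5, while B6 carries O5, the other hydroxyl oxygens and the thienyl carbon C3. The structures and energies rest on OrbMol v2, which is a neural network potential. Pd1-C3 forms and C3-B6 breaks. The phosphine is trimethylphosphine, bound through P4. C3 already touches Pd1 at the start, though the drawing shows no bond between the two.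

The forecaster saw a cationic palladium held by a zwitterionic boronate through O5, with C3 already leaning onto Pd1 opposite P4, and judged that little reorganisation was needed. The forecaster reasoned that the anionic boron made C3-B6 long and electron-rich and that the thienyl ring was a good nucleophile at its ipso carbon, so the electrophilic metal ought to take C3 easily as the ring tilted its pi cloud toward Pd1. The path looked like a closed ring of Pd1, O5, B6 and C3, strained mainly by the pinching of the angle at O5 as boron turned trigonal. The forecaster expected a low barrier, still a real one, since the site opposite the strongly donating phosphine resisted another strong donor and the ring lost some conjugation as boron left. The step looked clearly downhill to the forecaster, as charge separation collapsed, a strong metal-carbon bond formed and neutral boric acid stayed weakly held through O5 opposite C2, a neutralisation especially rewarded in the gas phase. The forecaster placed the saddle point fairly early but carbon-bridged.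

Now the calculation. In the starting form Pd1-C3 is 2.41 Å, at the top of the barrier 2.16 Å, in the final form 2.06 Å. For the forming bond at the transition state the guess stood at 2.25 Å, 0.09 Å too long. C3-B6 is 1.65 Å in the starting form and 1.98 Å at the top of the barrier. The guess for the breaking bond at the transition state, 1.85 Å, turned out 0.13 Å too short. At the top of the barrier the four atoms on Pd1 pair off, C3 across from P4 and O5 across from C2. The angle P4-Pd1-C3 goes from 176° at the top of the barrier to 177° in the final form. The total of the angles between the oxygens at B6 reads 342° at the top of the barrier, against 331° in the starting form and 360° in the final form. The potential stands in for ωB97M-V with def2-TZVPD. Pd1-O5 goes from 2.14 Å in the starting form to 2.16 Å at the top of the barrier. Pd1-P4 is 2.23 Å in the starting form, 2.27 Å at the top of the barrier and 2.33 Å in the final form. The zero is the first minimum, with gas-phase electronic energy, unless noted. The step crosses a saddle point 9.7 kcal/mol above the start in electronic energy. The path began from one starting conformer. On the barrier in electronic energy the forecaster gave 7.0 kcal/mol, which is 2.7 kcal/mol too low. The same crossing carries a barrier of 8.9 kcal/mol in free energy at 298 K, Grimme's treatment of low modes. Counted from the start, the final form is 5.9 kcal/mol lower in electronic energy. For end minus start in electronic energy the guess was -20.0 kcal/mol, 14.1 kcal/mol too low. The profile also holds a return barrier of 15.6 kcal/mol in electronic energy. In free energy at 298 K, the end minus the start is -7.0 kcal/mol. Only this step of the coupling was computed, starting from the bound boronate.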